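I start with the bonds in `CC/[CH:4]=[CH:5]/[C:7](C)(C)[O:6][C:9]#[N:2]>>CC[C@@H:4]([CH:5]=[C:7](C)C)[N:2]=[C:9]=[O:6]`: N2-C4 has to form and O6-C7 has to break. I read the rest off the drawing. C4 carries the ethyl group. C7 carries two methyl groups and O6. C9 is bonded to O6 and N2. C5-C4 drops to a single bond. C7-C5 rises to a double bond. C9-O6 rises to a double bond. N2-C9 goes from a triple bond to a double bond. So the alkene ends up between C5 and C7, and the oxygen-bound chain has become a nitrogen-bound one. I count the reacting atoms: N2, C9, O6, C7, C5 and C4. At the saddle point they form a ring of six atoms. The step drawn here, read from left to right, is a [3,3]-sigmatropic rearrangement of an allylic cyanate or thiocyanate to an isocyanate or isothiocyanate.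

Now I fix the structures. The saddle point and the minima on both sides were optimised at B3LYP-D3(BJ)/def2-SVP in the gas phase. Every other level I use is a single point on those structures. I have three questions. What does each other level do to the barrier? How high is the barrier at each level? What is the reaction energy at each one? I settle the convention before any number: unless the sentence names something else, read every energy as electronic energy at B3LYP-D3(BJ)/def2-SVP in the gas phase and every barrier as measured from the reactant at its lowest located minimum.

I take the shifts now, and I begin by changing the basis set alone. Going from B3LYP-D3(BJ)/def2-SVP to B3LYP-D3(BJ)/def2-TZVP//B3LYP-D3(BJ)/def2-SVP, in electronic energy in the gas phase, lowers the barrier, counted from the reactant at its lowest located minimum, by 1.9 kcal/mol. Next I keep the original basis set and change the functional. Going from B3LYP-D3(BJ)/def2-SVP to PBE0-D3(BJ)/def2-SVP//B3LYP-D3(BJ)/def2-SVP, in electronic energy in the gas phase, raises the barrier, counted from the reactant at its lowest located minimum, by 3.3 kcal/mol. I keep that basis set again and take one more functional. Going from B3LYP-D3(BJ)/def2-SVP to ωB97X-D/def2-SVP//B3LYP-D3(BJ)/def2-SVP, in electronic energy in the gas phase, raises the barrier, counted from the reactant at its lowest located minimum, by 6.6 kcal/mol. My final move changes functional and basis set in one go. Going from B3LYP-D3(BJ)/def2-SVP to M06-2X/def2-TZVP//B3LYP-D3(BJ)/def2-SVP, in electronic energy in the gas phase, raises the barrier, counted from the reactant at its lowest located minimum, by 8.0 kcal/mol.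

Now the barriers, in the same order. My starting point is a 9.2 kcal/mol barrier above the reactant at its lowest located minimum, in electronic energy at B3LYP-D3(BJ)/def2-SVP in the gas phase. The basis-set change leaves me with a 7.3 kcal/mol barrier above the reactant at its lowest located minimum, in electronic energy at B3LYP-D3(BJ)/def2-TZVP//B3LYP-D3(BJ)/def2-SVP in the gas phase. The next level gives a 12.5 kcal/mol barrier above the reactant at its lowest located minimum, in electronic energy at PBE0-D3(BJ)/def2-SVP//B3LYP-D3(BJ)/def2-SVP in the gas phase. Then comes a 15.8 kcal/mol barrier above the reactant at its lowest located minimum, in electronic energy at ωB97X-D/def2-SVP//B3LYP-D3(BJ)/def2-SVP in the gas phase. The final entry is a 17.2 kcal/mol barrier above the reactant at its lowest located minimum, in electronic energy at M06-2X/def2-TZVP//B3LYP-D3(BJ)/def2-SVP in the gas phase.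

That leaves the ends of the path, and I keep the same order. I begin with a -28.1 kcal/mol reaction energy between the reactant and the product, each at its lowest located minimum, in electronic energy at B3LYP-D3(BJ)/def2-SVP in the gas phase. Then I write down a -26.0 kcal/mol reaction energy between the reactant and the product, each at its lowest located minimum, in electronic energy at B3LYP-D3(BJ)/def2-TZVP//B3LYP-D3(BJ)/def2-SVP in the gas phase. The next entry is a -30.3 kcal/mol reaction energy between the reactant and the product, each at its lowest located minimum, in electronic energy at PBE0-D3(BJ)/def2-SVP//B3LYP-D3(BJ)/def2-SVP in the gas phase. After it stands a -29.1 kcal/mol reaction energy between the reactant and the product, each at its lowest located minimum, in electronic energy at ωB97X-D/def2-SVP//B3LYP-D3(BJ)/def2-SVP in the gas phase. I close with a -22.1 kcal/mol reaction energy between the reactant and the product, each at its lowest located minimum, in electronic energy at M06-2X/def2-TZVP//B3LYP-D3(BJ)/def2-SVP in the gas phase.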